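The ring of atoms in which the bonds change is best read from the reaction as drawn: `C[CH:1]=[N+:3]=[N-:7].C[C:9]#[C:2]c1ccccn1>>C[C@@H:1]1[N:3]=[N:7][C:9](C)=[C:2]1c1ccccn1`. The step drawn here, read from left to right, is a 1,3-dipolar cycloaddition of a diazo compound to an alkyne.

At the saddle point the reacting atoms form a ring of five atoms: C1, N3 and N7 from the diazo compound, C2 and C9 from the alkyne. The diazo compound is diazoethane. Its chain of three atoms runs from C1 through N3 to N7. C1 carries a methyl group and one hydrogen, N3 carries the formal positive charge, and N7, at the open end of the chain, carries the formal negative charge. The two carbons of the alkyne's triple bond bear different groups. C9 carries a methyl group. C2 carries a pyridine ring, attached through the ring carbon next to the ring nitrogen, which places that nitrogen two bonds from C2. Neither alkyne carbon bears a hydrogen.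

Two bonds form, and each joins one end of the three-atom chain to one alkyne carbon. C1-C2 forms between the carbon end of the diazo compound and the alkyne carbon that bears the pyridine ring. N7-C9 forms between the nitrogen end and the alkyne carbon that bears the methyl group. No atom leaves: the product holds every atom of both reactants. C1-N3 drops to a single bond. C2-C9 is drawn triple in the alkyne and double in the product. N3 and N7 are joined by a double bond on both sides of the arrow, and in the product neither nitrogen carries a formal charge.

In the product C1 is the one saturated ring carbon. It keeps its methyl group and its hydrogen, it is bonded to N3 and C2, and it is drawn as a stereocentre. C9 keeps its methyl group and C2 keeps its pyridine ring, and these two atoms are the carbons of the ring's carbon-carbon double bond. The pyridine ring itself is drawn alike on both sides of the arrow.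

How far a bond has come means the share that it has made of its change in Wiberg bond order between the path's two ends; energies are electronic, at B3LYP-D3(BJ)/def2-SVP, in the gas phase, counted from the complex of the two partners. This step's barrier is 16.9 kcal/mol and its reaction energy -50.2 kcal/mol. At the saddle point C1-C2 measures 2.27 Å (bond order 0.28) and N7-C9 measures 2.37 Å (bond order 0.22). 24%: so far, on the mean, the two forming bonds have come at the saddle point; over 277 steps of the class, computed alike, the median is 26%, and the middle eight tenths run from 23% to 29%: this step lies at the lower edge of that span, within a point of its end. These steps split at their median reaction energy, -44.4 kcal/mol: the more downhill half has its saddle points at a median of 25%, the other half at 28%: in this class the bonds have come less far at the saddle points of the more downhill steps; this step is of the more downhill half. Over 167 classes computed alike the classes' saddle points lie at a median of 26% in the most downhill third of the classes, by their median reaction energies (-107.9 kcal/mol to -35.0 kcal/mol), of 39% in the middle third and of 51% in the third at the uphill end (-7.8 kcal/mol to +38.4 kcal/mol); this step's class, at -44.4 kcal/mol, stands in the first third; for related steps textbooks know this direction, the more downhill the earlier the saddle point, as the Hammond postulate. Eight of ten or more of the steps of this step's class keep within 3 points of its median; allow for as much on a next step of the class; less far the more downhill that next step is.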